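`C[BH-:1](C)[N+:8](c1ccc(Br)cc1)=[CH2:9]`

Question: what does the step drawn below change at its reacting atoms, and what stands on each of its two sides? Boron B1 carries two methyl groups and the hydrogen H1, and its fourth bond goes to N8. N8 carries a benzene ring with a bromine atom para to it and stands double-bonded to C9, a methylene end with two hydrogens of its own. The step as drawn is `C[BH-:1](C)[N+:8](c1ccc(Br)cc1)=[CH2:9]>>C[B:1](C)[N:8](c1ccc(Br)cc1)[CH3:9]`. As drawn, from left to right, this step is a hydride shift from boron to carbon in the Lewis adduct of a borane and an imine. The step starts from the Lewis adduct of the borane and the imine, and the B-N bond stays; the saddle point and the path are computed here for that adduct alone, in the gas phase. The left side is one molecule, `[CH2:9]=[N+:8]([BH-:1](C)C)c1ccc(Br)cc1`, with a formal positive charge on N8 and a formal negative charge on B1, and the molecule as a whole is neutral. The right side is also one molecule, `C[B:1](C)[N:8]([CH3:9])c1ccc(Br)cc1`, with no formal charge on any atom. The new bond on the product side is H1-C9: H1 passes from B1 to C9, and C9 is now a methyl group on N8. The bond that is gone is B1-H1, which breaks in the same step. C9-N8 drops to a single bond. On the right side B1 has three bonds, and N8 has three as well. Each reaction energy is taken between the reactant and the product, each at its lowest located minimum; the two levels differ in how the energy is computed, not in the structures: the geometries are those of B3LYP-D3(BJ)/def2-SVP; the energies are electronic, in the gas phase. For this step the calculation gives a reaction energy of -37.7 kcal/mol at B3LYP-D3(BJ)/def2-SVP and of -36.5 kcal/mol at B3LYP-D3(BJ)/def2-TZVP: the reaction energy shifts by +1.2 kcal/mol. Within the class, over 90 counted steps, the median shift is +1.3 kcal/mol, with eight of ten between +0.9 kcal/mol and +1.6 kcal/mol; this step is among those counted and lies inside that span. Given a further step of the class, add 1.3 kcal/mol to its reaction energy at B3LYP-D3(BJ)/def2-SVP to estimate the one at B3LYP-D3(BJ)/def2-TZVP, give or take 0.4 kcal/mol (how far that span reaches from its median); such a margin covers the move from one level to the other and says nothing of the error left at the second. This step by the rule: -37.7 kcal/mol plus 1.3 kcal/mol comes to -36.4 kcal/mol; the calculation at B3LYP-D3(BJ)/def2-TZVP has -36.5 kcal/mol, 0.1 kcal/mol away, inside the margin.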